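The reaction as drawn is `C[Si](C)(C)[C@H:4]([O:3][CH:8]=[CH2:2])[CH:1]=[CH2:9]>>C[Si](C)(C)/[CH:4]=[CH:1]\[CH2:9][CH2:2][CH:8]=[O:3]`. As drawn, from left to right, this step is a Claisen-type [3,3]-sigmatropic rearrangement of an allyl vinyl or allyl aryl ether, sulfide or amine. C4, the one stereocentre of the reactant, carries a hydrogen, a trimethylsilyl group, O3 and a vinyl group made up of C1 and C9, with C9 as its methylene end. The silicon is bonded directly to C4, one of the reacting atoms. O3 links C4 to the other vinyl group, in which C8 is the carbon bonded to oxygen and C2 the methylene end. C1 and C8 each bear one hydrogen. Between the two methylene ends, C2-C9 forms as a new carbon-carbon bond, and O3-C4 breaks. C8-O3 rises to a double bond and C4-C1 rises to a double bond, while C2-C8 and C1-C9 each drops to a single bond. The product is an open-chain aldehyde, in which C8 carries O3 and a hydrogen and is joined through C2 and C9 to C1. Across the C4-C1 double bond, the trimethylsilyl group and C9 are drawn cis. Barriers are told in electronic energy, at B3LYP-D3(BJ)/def2-SVP; the structures are the gas-phase ones throughout, and a solvent model is laid on them in single-point calculations; a barrier is counted from the reactant at its lowest located minimum. This step's barrier stands at 25.8 kcal/mol in the gas phase and at 25.5 kcal/mol in a conductor-like polarizable continuum model of toluene: a change of -0.3 kcal/mol. Across the 2,229 steps counted in this class, the shift of the barrier has -0.6 kcal/mol as its median and -1.1 kcal/mol to -0.1 kcal/mol as the span of eight in ten; this step is one of the counted; it lies within that span. When a further step of the class is taken up, its barrier in the gas phase less 0.6 kcal/mol stands for the one in the conductor-like model of toluene, the margin being 0.5 kcal/mol, the span's greatest distance from the median; such a margin leaves the continuum model's own error aside; at 0.5 kcal/mol the margin is over half of the median's 0.6 kcal/mol: the rule says which way the barrier shifts rather than how far. For the step at hand, 25.8 kcal/mol less 0.6 kcal/mol gives 25.2 kcal/mol; computed in the conductor-like model of toluene, the barrier is 25.5 kcal/mol, so that 0.3 kcal/mol lies between the two, inside the margin; the barrier in the gas phase, left as it is, lies just as far from the value computed in the conductor-like model of toluene, 0.3 kcal/mol.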